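`[CH:3]#[N+:2][NH-:9].CC[C:7](C)=[CH2:6]>>CC[C@:7]1(C)[CH:3]=[N:2][NH:9][CH2:6]1`

`[CH:3]#[N+:2][NH-:9].CC(=O)N(C)[C:7](C)=[CH2:6]>>CC(=O)N(C)[C@:7]1(C)[CH:3]=[N:2][NH:9][CH2:6]1`

Read from left to right, both reactions drawn here are of one class: each is a 1,3-dipolar cycloaddition of a nitrile imine to an alkene.

One group differs between the two: C7 of the alkene bears an ethyl group in the ethyl member and an acetyl(methyl)amino group, attached through its nitrogen, in the acetyl(methyl)amino member. That group sits directly on a reacting atom, one that gains a bond. The rest of the alkene is shared: C7 also bears a methyl group and is double-bonded to C6, a terminal methylene. The partner is the same nitrile imine in both members: C3 carries one hydrogen and is triple-bonded to N2, which has a formal plus charge; N2 is bonded to N9, which carries one hydrogen and a formal minus charge. Two bonds form, C3-C7 and N9-C6, and no bond breaks outright. C3-N2 drops to a double bond and C7-C6 drops to a single bond. Each product is a five-membered ring of C7, C3, N2, N9 and C6, with two neighbouring nitrogens. N9 keeps its hydrogen, C6 is a ring methylene, and C7 is a ring carbon with no hydrogen, bearing the methyl group and the varied group, drawn as one stereoisomer.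

At 1.0 kcal/mol or less a gap counts as too close to call; no structure is optimised anew in the solvent model: the geometries are the gas-phase ones; either member's barrier starts from the separated molecules; all barriers here are electronic energies from one level, B3LYP-D3(BJ)/def2-SVP.

The ethyl member's barrier stands at 8.2 kcal/mol and the acetyl(methyl)amino member's at 9.5 kcal/mol in the gas phase: the two lie 1.3 kcal/mol apart, and the ethyl member has the lower barrier.

The ethyl member comes to a barrier of 10.6 kcal/mol in a conductor-like polarizable continuum model of acetonitrile, the acetyl(methyl)amino member to one of 11.5 kcal/mol: the two lie 0.9 kcal/mol apart, too close to call.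

Between the gas phase and the conductor-like model of acetonitrile the two barriers move by +2.4 kcal/mol (the ethyl member) and +2.0 kcal/mol (the acetyl(methyl)amino member); the acetyl(methyl)amino member's barrier less the ethyl member's makes a gap of +1.3 kcal/mol before the change and of +0.9 kcal/mol after, a move of 0.4 kcal/mol.

Among 52 counted pairs that 65 reactions of the class form, a barrier's move has a median size of 2.4 kcal/mol, a gap's move one of 0.4 kcal/mol, and eight of ten gaps move by no more than 1.1 kcal/mol; counted over the 33 pairs whose gap is called in the gas phase: the same order in the conductor-like model of acetonitrile in 31, the other order in none, too close to call in 2; the count takes in this pair too.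

For a further pair of this class, the gap in the gas phase stands for the gap in the conductor-like model of acetonitrile, give or take 1.1 kcal/mol in eight cases of ten; against a gap's 0.4 kcal/mol, a barrier's own median move is 2.4 kcal/mol: twice as much or more; these numbers leave aside how near the continuum model comes to the truth.

With 0.4 kcal/mol, the move of this pair's gap lies within the allowance of 1.1 kcal/mol; the ethyl member has the lower barrier in the gas phase; in the conductor-like model of acetonitrile the two are too close to call.

How often such an estimate holds was counted on some computed cases of the class; for further cases it may hold less often.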